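The methoxy member: `CO[CH2:2]/[CH:8]=[CH:9]\[CH:6]=[CH2:3]>>CO/[CH:2]=[CH:8]/[CH:9]=[CH:6]\[CH3:3]`. The trifluoromethyl member: `FC(F)(F)[CH2:2]/[CH:8]=[CH:9]\[CH:6]=[CH2:3]>>FC(F)(F)/[CH:2]=[CH:8]/[CH:9]=[CH:6]\[CH3:3]`. Read from left to right, both reactions drawn here are of one class: each is a [1,5]-sigmatropic hydrogen shift.

What stays the same in both is the skeleton and the bond changes. Each molecule is an open five-carbon chain, running C3, C6, C9, C8, C2, and drawn as a diene with double bonds at C6-C3 and C8-C9. C3 is a bare methylene end. C2, at the saturated end, carries H2, a second hydrogen and the one group that varies. In both reactions H2-C3 forms and H2-C2 breaks. C2-C8 and C9-C6 each rise to a double bond, while C8-C9 and C6-C3 each drop to a single bond. The changed group is a methoxy group in the methoxy member and a trifluoromethyl group in the trifluoromethyl member. It sits directly on a reacting atom, C2, the carbon that loses H2. Each product is again an open-chain diene: C3 is now a methyl end, and the group stands on doubly bonded C2 at the opposite end of the chain.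

Both kinds of energy rest on the geometries computed at B3LYP-D3(BJ)/def2-SVP, and the harmonic frequencies are computed there too; the barriers are told at B3LYP-D3(BJ)/def2-SVP, in the gas phase, all of them; gaps of 1.0 kcal/mol or less are left uncalled; either member's barrier starts from the reactant at its lowest located minimum; to get the zero-point-corrected energy, the harmonic vibrations' zero-point energy is added to the electronic energy. In electronic energy the calculation gives 31.2 kcal/mol for the methoxy member and 35.4 kcal/mol for the trifluoromethyl member: the methoxy member has the lower one, by 4.2 kcal/mol. The barriers in the zero-point-corrected energy are 28.3 kcal/mol for the methoxy member and 32.4 kcal/mol for the trifluoromethyl member; the gap is 4.1 kcal/mol, and the lower barrier is the methoxy member's. The methoxy member's barrier moves by -2.9 kcal/mol from electronic energy to the zero-point-corrected energy, the trifluoromethyl member's by -3.0 kcal/mol; taken as the trifluoromethyl member's barrier less the methoxy member's, the gap is +4.2 kcal/mol in electronic energy and +4.1 kcal/mol in the zero-point-corrected energy, a move of 0.1 kcal/mol. Over 146 counted pairs, made of 105 reactions of this class, the sizes of the moves have these medians: 3.0 kcal/mol for a barrier, 0.1 kcal/mol for a gap; for eight of ten gaps the move is 0.2 kcal/mol or less; of the 58 pairs whose gap is called in electronic energy, the order is kept in the zero-point-corrected energy by 56, turned round by none and too close to call for 2; this pair is one of those counted. With a further pair of the class in view, the estimate of the gap in the zero-point-corrected energy is the gap in electronic energy, to within 0.2 kcal/mol in eight cases of ten; a barrier by itself moves by 3.0 kcal/mol in the median, at least twice as far as a gap (0.1 kcal/mol); the 0.2 kcal/mol comes from the spread of the gaps' moves and holds nothing of the error of the harmonic treatment. This pair's own move of the gap, 0.1 kcal/mol, lies within the 0.2 kcal/mol of eight in ten; the methoxy member has the lower barrier in electronic energy and in the zero-point-corrected energy alike: the order holds.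

How often such an estimate holds was counted on some computed cases of the class; for further cases it may hold less often.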